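How high is the barrier of this step, when one saddle point can be quoted as several different numbers?

Let us begin with the drawing: `O=[S@@:9](c1ccc(F)cc1)[O:6][CH2:2][CH:3]=[CH2:4]>>O=[S@:9](c1ccc(F)cc1)([CH2:4][CH:3]=[CH2:2])=[O:6]`. On the left, S9 carries the fluorophenyl ring, a doubly bonded oxygen and O6. O6 links sulfur to C2, a methylene end next to the alkene carbon C3, and C4 is the terminal alkene carbon. Reading across the arrow, C4-S9 forms and C2-O6 breaks. In the same step, C4-C3 drops to a single bond, and C3-C2 and O6-S9 rise to double bonds. At the transition state the reacting atoms form a ring of five atoms.

The step drawn here, read from left to right, is a [2,3] rearrangement of an allyl sulfinate to an allyl sulfone.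

From these structures, what might one look for? The forecaster reasoned that the new sulfur-oxygen double bond of the sulfone should outweigh the single bond of the sulfinate it replaces. On those grounds the step should run downhill. The forecaster judged the cyclic arrangement geometrically comfortable. It reasoned that the strong carbon-oxygen bond would have to break as sulfur reaches C4, and that the sulfinate oxygen would be a poor leaving group.

Now we need a convention: energies are given in electronic energy at ωB97M-V/def2-TZVP//B3LYP-D3(BJ)/def2-SVP in the gas phase, unless something else is named, and a barrier is counted from the reactant at its lowest located minimum. Under it, the calculation arrives at a 37.2 kcal/mol barrier in electronic energy above the reactant at its lowest located minimum at ωB97M-V/def2-TZVP//B3LYP-D3(BJ)/def2-SVP in the gas phase.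

The blind forecast of 30.0 kcal/mol for the barrier in electronic energy above the reactant at its lowest located minimum at ωB97M-V/def2-TZVP//B3LYP-D3(BJ)/def2-SVP in the gas phase was 7.2 kcal/mol too low.

Next we walk through the kinds of energy. The free energy of activation is the difference in Gibbs free energy between the transition state and the reactant.

Zero-point energy comes first, giving a 36.2 kcal/mol barrier in electronic energy with zero-point energy above the reactant at its lowest located minimum at ωB97M-V/def2-TZVP//B3LYP-D3(BJ)/def2-SVP in the gas phase. Thermal terms then bring a 35.9 kcal/mol barrier in enthalpy above the reactant at its lowest located minimum at ωB97M-V/def2-TZVP//B3LYP-D3(BJ)/def2-SVP in the gas phase. Going from electronic energy to enthalpy at B3LYP-D3(BJ)/def2-SVP in the gas phase lowers the barrier, counted from the reactant at its lowest located minimum, by 1.3 kcal/mol.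

For free energy, the calculation has a 36.7 kcal/mol barrier in free energy (harmonic, 1 atm) above the reactant at its lowest located minimum at ωB97M-V/def2-TZVP//B3LYP-D3(BJ)/def2-SVP in the gas phase. Going from electronic energy to free energy (harmonic, 1 atm) at B3LYP-D3(BJ)/def2-SVP in the gas phase moves the barrier, counted from the reactant at its lowest located minimum, by 0.5 kcal/mol, which counts as about the same. Changing the standard state leaves a 36.7 kcal/mol barrier in free energy (harmonic, 1 M) above the reactant at its lowest located minimum at ωB97M-V/def2-TZVP//B3LYP-D3(BJ)/def2-SVP in the gas phase. Treating the low modes brings a 36.6 kcal/mol barrier in free energy (low modes after Grimme, 1 atm) above the reactant at its lowest located minimum at ωB97M-V/def2-TZVP//B3LYP-D3(BJ)/def2-SVP in the gas phase. With the standard state changed as well, we have a 36.6 kcal/mol barrier in free energy (low modes after Grimme, 1 M) above the reactant at its lowest located minimum at ωB97M-V/def2-TZVP//B3LYP-D3(BJ)/def2-SVP in the gas phase.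

And where does the count start? A second starting point is the minimum at the reactant end of the path. The climb comes to a 35.0 kcal/mol barrier in electronic energy above the minimum at the reactant end of the path at ωB97M-V/def2-TZVP//B3LYP-D3(BJ)/def2-SVP in the gas phase.

Finally, the step leads to the sulfone `C=CCS(=O)(=O)c1ccc(F)cc1`. The path ends with a -12.5 kcal/mol reaction energy in electronic energy between the minima at the two ends of the path at ωB97M-V/def2-TZVP//B3LYP-D3(BJ)/def2-SVP in the gas phase. The separate molecules give a -11.3 kcal/mol reaction energy in electronic energy between the separate, relaxed molecules of the two sides at ωB97M-V/def2-TZVP//B3LYP-D3(BJ)/def2-SVP in the gas phase. The two ends also show a 1.4 kcal/mol reaction energy in electronic energy between the minima at the two ends of the path at B3LYP-D3(BJ)/def2-SVP in the gas phase.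

The blind forecast of -22.0 kcal/mol for the reaction energy in electronic energy between the separate, relaxed molecules of the two sides at ωB97M-V/def2-TZVP//B3LYP-D3(BJ)/def2-SVP in the gas phase was 10.7 kcal/mol too low.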